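The bonds to be made in `C=CC[N:7]=[N+:8]=[N-:6].CCOC[C:5]#[CH:3]>>C=CC[n:7]1[n:8][n:6][c:5](COCC)[cH:3]1` are N7-C3 and N6-C5. As drawn, from left to right, this step is a 1,3-dipolar cycloaddition of an azide to an alkyne. Three further bonds are drawn differently on the two sides, and none of them comes apart. N7-N8 and N8-N6 are the double bonds of the azide chain in `C=CC[N:7]=[N+:8]=[N-:6]`, and in `C=CC[n:7]1[cH:3][c:5](COCC)[n:6][n:8]1` both are ring bonds. C3-C5 is the triple bond of `[CH:3]#[C:5]COCC`, and in `C=CC[n:7]1[cH:3][c:5](COCC)[n:6][n:8]1` it is a ring bond too. The azide is allyl azide: a methylene group links the vinyl end of the chain to N7. N8, the middle nitrogen, carries the formal plus charge and N6, the terminal nitrogen, the formal minus charge. The alkyne is ethyl propargyl ether. C3 is its terminal carbon and bears hydrogen, while C5 bears a methylene group whose oxygen carries an ethyl group. The product ring has five atoms, in the order N7, N8, N6, C5, C3. N8 and N6 bear no substituent there, and the product is drawn with no formal charges. A solvent model enters by single points alone, on the geometries optimised in the gas phase; barriers are heights above the separated molecules; all barriers rest on electronic energies from B3LYP-D3(BJ)/def2-SVP. This step's barrier stands at 13.0 kcal/mol in the gas phase and at 14.0 kcal/mol in a conductor-like polarizable continuum model of toluene; the shift with the change of medium is +1.0 kcal/mol. Among the steps counted for the class, 486 in all, the shift of the barrier has +1.1 kcal/mol as its median and +0.6 kcal/mol to +1.7 kcal/mol as the span of eight in ten; this step belongs to those counted and lies within that span. Where a further step of this class comes in, the barrier in the gas phase plus 1.1 kcal/mol serves as the estimate of the one in the conductor-like model of toluene, the margin being 0.6 kcal/mol, the span's greatest distance from the median; the margin takes up the spread of the shift: how near a continuum model comes to a real solvent is another matter; more than half of the median shift is margin here (0.6 kcal/mol of 1.1 kcal/mol): the direction carries to a further step, the size much less so. Taking this step as the case, 13.0 kcal/mol plus 1.1 kcal/mol is 14.1 kcal/mol, beside 14.0 kcal/mol computed in the conductor-like model of toluene; the two lie 0.1 kcal/mol apart, inside the margin; with nothing added the gap would be 1.0 kcal/mol.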